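`c1c[c:3]2[c:7]([cH:5][cH:6]1)[CH2:9][C@H:2]2C1CC1`

The bonds to be made and broken lie among C2, C3, C5, C6, C7 and C9 of `c1c[c:3]2[c:7]([cH:5][cH:6]1)[CH2:9][C@H:2]2C1CC1>>c1c/[c:3](=[CH:2]\C2CC2)[c:7](=[CH2:9])[cH:5][cH:6]1`. As drawn, from left to right, this step is an electrocyclic ring opening of a cyclobutene.

The reactant has two fused rings: a benzene ring, which holds C3, C7, C5 and C6, shares the C3-C7 edge with a four-membered ring of C3, C7, C9 and C2. C9 is a methylene carbon bonded to C7 and C2. C2 bears one hydrogen and a cyclopropyl group, is bonded to C3 and C9, and is a stereocentre as drawn. C5 stands next to C7 in the benzene ring, and C6 stands next to C5; two unlabelled ring carbons link C6 to C3.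

The single bond C9-C2 breaks, and the four-membered ring is lost. No other bond is cut, and no two atoms that start unbonded become joined. C9-C7 rises to a double bond, and C3-C2 rises to a double bond. Within the six-membered ring, C3-C7 drops to a single bond, C7-C5 drops to a single bond, and C6-C5 rises to a double bond.

The product, an isomer of the reactant, has two new exocyclic double bonds on the neighbouring ring carbons C3 and C7. C7 now bears C9 as a terminal methylene group. C3 now bears C2, which keeps its hydrogen and its cyclopropyl group and is drawn with a defined double-bond configuration.

Both barriers count from the reactant at its lowest located minimum, at B3LYP-D3(BJ)/def2-SVP in the gas phase, with geometries and harmonic frequencies of that level; in this class one molecule passes through the saddle point. Zero-point energy is what a molecule's vibrations keep at absolute zero; a barrier takes in its change from starting point to saddle point. In electronic energy 37.3 kcal/mol, with zero-point energy 35.0 kcal/mol: this reaction's correction comes to -2.3 kcal/mol. In the 208 reactions counted for this class the median correction is -1.8 kcal/mol, four in five from -2.1 kcal/mol to -1.6 kcal/mol. Among these reactions a correction of -1.8 kcal/mol brought the electronic barrier to the one with zero-point energy, within a margin of 0.3 kcal/mol, in at least four cases in five. 37.3 kcal/mol less 1.8 kcal/mol leaves 35.5 kcal/mol; computed: 35.0 kcal/mol; the gap, 0.5 kcal/mol, lies outside the margin.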